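How much can a barrier like this one depend on the calculation behind it, and what do I allow for on a next step of the same class?

Begin with the drawing, `CC(=O)[C:9]([CH:1]=[CH2:5])=[N+:8]=[N-:2]>>CC(=O)[C:9]1=[CH:1][CH2:5][N:2]=[N:8]1`, and with what sits on C9: an acetyl group, the vinyl group through C1, and the diazo unit through N8, with no hydrogen on C9 itself. The step drawn here, read from left to right, is a 1,5-electrocyclisation of a vinyldiazo compound to a 3H-pyrazole.

Read the reactant, `[CH2:5]=[CH:1][C:9](=[N+:8]=[N-:2])C(C)=O`, as a chain of five atoms: C5, C1, C9, N8, N2. At one end stands C5, a methylene carbon with two hydrogens, double-bonded to C1, which bears one hydrogen. C1 is joined to C9 by a single bond as drawn. C9 is double-bonded to N8, the inner diazo nitrogen, which carries a formal positive charge. N8 is double-bonded to N2, the terminal nitrogen, which carries a formal negative charge. Among the heavy atoms, C5 has C1 as its one neighbour and N2 has N8 as its one neighbour.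

The two ends of the chain now meet: the new bond C5-N2 forms. C5-C1 and C9-N8 drop to single bonds, and C1-C9 rises to a double bond. The acetyl group, with its carbonyl oxygen and its methyl carbon, stands outside the bonds that change, and every hydrogen stays on its carbon.

The product, `CC(=O)[C:9]1=[CH:1][CH2:5][N:2]=[N:8]1`, holds a five-membered ring of C9, C1, C5, N2 and N8. In it C5 bears N2 and its two hydrogens, C1 bears its one hydrogen, C9 bears the acetyl group, and both nitrogens are formally neutral and joined by a double bond.

Counted from the reactant at its lowest located minimum: electronic energies, gas phase, geometries from B3LYP-D3(BJ)/def2-SVP throughout. Between B3LYP-D3(BJ)/def2-SVP and B3LYP-D3(BJ)/def2-TZVP this step's barrier moves by 0.0 kcal/mol: from 28.2 kcal/mol to 28.2 kcal/mol. For that change the class's median is 0.0 kcal/mol over 54 steps computed alike; eight of ten lie between -0.8 kcal/mol and +0.2 kcal/mol; this step lies inside that span. Between B3LYP-D3(BJ)/def2-SVP and B3LYP-D3(BJ)/def2-TZVP the class's median move is small, 0.0 kcal/mol: on a next step of this class computed alike it is the allowance that counts: 0.8 kcal/mol around the barrier at B3LYP-D3(BJ)/def2-SVP with the median added, as in eight of ten or more of these steps. For this step the sum is 28.2 kcal/mol and the barrier at B3LYP-D3(BJ)/def2-TZVP 28.2 kcal/mol: 0.0 kcal/mol apart, within the allowance; with nothing added the two barriers lie 0.0 kcal/mol apart; this step is one of the 54 steps counted.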